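`C[C@H]1C[N:7]([Si:2](C)(C)C)[C:3]1=[O:1]`

Start with what hangs on the reacting atoms. N7 carries a trimethylsilyl group through Si2, and it is bonded to C3, the carbonyl carbon that holds O1. The ring atom on the other side of C3 bears a methyl group, and a methylene group links that carbon back to N7. The ring has four atoms and stays closed on both sides of the arrow. The step as drawn is `C[C@H]1C[N:7]([Si:2](C)(C)C)[C:3]1=[O:1]>>C[C@H]1C[N:7]=[C:3]1[O:1][Si:2](C)(C)C`.

The step drawn here, read from left to right, is a 1,3-shift of a silyl group from nitrogen to oxygen.

On the right of the arrow, Si2 sits on O1 and N7 has no silyl group left. Si2-O1 forms and Si2-N7 breaks in the same step, while N7-C3 rises to a double bond and C3-O1 drops to a single bond.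

The forecaster reasoned that silicon would tolerate extra neighbours well. It expected O1 to start binding to Si2 before Si2-N7 had given way much. The forecaster pictured Si2 bound to N7 and O1 at once, in one event with one transition state and no intermediate. The forecaster argued that the lost amide stabilisation would outweigh the new bond to oxygen, so the step should be uphill. It reasoned that an uphill step would place its transition state late, toward the product side. The forecaster judged that the tight migration geometry and the lost amide stabilisation would fix the height of the barrier.

What follows is electronic energy at B3LYP-D3(BJ)/def2-SVP in the gas phase wherever nothing else is named, with each barrier counted from the minimum at the reactant end of the path. Bond orders are Wiberg bond orders in the IAO basis.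

The bonds to watch are Si2-O1 and Si2-N7: at 2% of the stretch of the path in which the bonds change the electronic energy at B3LYP-D3(BJ)/def2-SVP in the gas phase is 14.6 kcal/mol above the minimum at the reactant end of the path, with Si2-O1 at 2.75 Å (bond order 0.04), Si2-N7 at 1.84 Å (0.74).

Where does the transition state lie? The transition state comes at 50% of the stretch of the path in which the bonds change. The blind forecast that the transition state would be late does not hold: judged by how far the bond changes have come, the transition state is central.

For the climb to that saddle point, the calculation gives a barrier of 38.8 kcal/mol in electronic energy above the minimum at the reactant end of the path at B3LYP-D3(BJ)/def2-SVP in the gas phase. Set beside it is a barrier of 34.8 kcal/mol in electronic energy above the minimum at the reactant end of the path at ωB97M-V/def2-TZVP//B3LYP-D3(BJ)/def2-SVP in the gas phase. As for the height of the climb, the blind forecast of 25.0 kcal/mol for the barrier in electronic energy above the minimum at the reactant end of the path at B3LYP-D3(BJ)/def2-SVP in the gas phase came out 13.8 kcal/mol too low.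

Do Si2-O1 and Si2-N7 change together or one after the other? The blind forecast that Si2-O1 would change before Si2-N7 along the path does not hold: along the path Si2-O1 and Si2-N7 change together. In figures, Si2-O1 reaches half of its change at 48% of the stretch of the path in which the bonds change, and Si2-N7 reaches half of its change at 51% of that stretch. For the overall shape of the path, the blind forecast that the path would run in one stage holds: the path has a single stage.

Now Si2-O1 and Si2-N7 once more: at 99% of the stretch of the path in which the bonds change the electronic energy at B3LYP-D3(BJ)/def2-SVP in the gas phase is 21.4 kcal/mol above the minimum at the reactant end of the path, with Si2-O1 at 1.78 Å (bond order 0.65), Si2-N7 at 2.72 Å (0.06). The point at 99% of that stretch is not the path's end: its energy stands 9.0 kcal/mol above the minimum at the product end of the path. The calculation finds a reaction energy of 12.4 kcal/mol in electronic energy between the minima at the two ends of the path at B3LYP-D3(BJ)/def2-SVP in the gas phase.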